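Which bonds have to be made and broken here? Read them off the reaction as drawn: `C[S@:7](=[O:3])[CH2:9][CH2:6]C(F)(F)F>>C[S:7][OH:3].FC(F)(F)[CH:6]=[CH2:9]`. As drawn, from left to right, this step is a sulfoxide syn elimination. H6-O3 forms and H6-C6 breaks: H6 passes from C6 to O3. C9-S7 breaks too. What is the starting molecule? It is the sulfoxide `C[S@:7](=[O:3])[CH2:9][CH2:6]C(F)(F)F`, where S7 is a stereocentre bearing a methyl group, O3 and C9. And what sits on the neighbouring carbon? C6 carries H6, a second hydrogen and a trifluoromethyl group. What comes out? On one side you get `C[S:7][OH:3]`, methanesulfenic acid, where O3-S7 drops to a single bond, with O3 bearing the former H6. On the other you get the alkene `[CH2:9]=[CH:6]C(F)(F)F`, where C6-C9 rises to a double bond, with a methylene end at C9 and the trifluoromethyl group on C6. The level is B3LYP-D3(BJ)/def2-SVP throughout, and the kind of energy is electronic; the geometries are those optimised in the gas phase, and a solvent model enters by single-point energies on them; every barrier is taken from the reactant at its lowest located minimum. This step's barrier stands at 22.9 kcal/mol in the gas phase and at 25.0 kcal/mol in a conductor-like polarizable continuum model of acetonitrile: the change of medium shifts the barrier by +2.1 kcal/mol. Taking the 106 counted steps of the class together, the barrier shifts by a median of +2.0 kcal/mol, in eight of ten steps by +0.8 kcal/mol to +3.0 kcal/mol; this step, itself counted, lies within that span. For a further step that belongs to this class, the class's rule gives that step's barrier in the conductor-like model of acetonitrile as the one in the gas phase plus 2.0 kcal/mol; the margin on that is 1.2 kcal/mol, the farthest that the span runs from its median; the margin tells how well the one medium's barrier can stand in for the other's, nothing on the continuum model's accuracy; more than half of the median shift is margin here (1.2 kcal/mol of 2.0 kcal/mol): the direction carries to a further step, the size much less so. For the step at hand, 22.9 kcal/mol plus 2.0 kcal/mol gives 24.9 kcal/mol; in the conductor-like model of acetonitrile the calculation finds 25.0 kcal/mol, so that 0.1 kcal/mol lies between the two, inside the margin; had nothing been added, 2.1 kcal/mol would lie between the two. Oxidised sulfur needs a larger basis than def2-SVP. With the geometries unchanged, a better level, ωB97M-V/def2-TZVP, gives this step a gas-phase barrier of 33.9 kcal/mol.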